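Which groups sit at the reacting atoms of `CO[C:5](=[O:7])[N-:1][N+:6]#[C:8]c1ccccn1`? C5 is a carbonyl carbon with O7 as its doubly bonded oxygen; it carries a methoxy group and is bonded to N1. N1 bears the formal negative charge and is joined to N6, which bears the formal positive charge. N6 is triply bonded to C8, and C8 carries a pyridine ring through the ring carbon next to the pyridine nitrogen.

What is the step as drawn? It is `CO[C:5](=[O:7])[N-:1][N+:6]#[C:8]c1ccccn1>>CO[c:5]1[o:7][c:8](-c2ccccn2)[n:6][n:1]1`.

As drawn, from left to right, this step is a ring closure of an N-acyl nitrile imine to a 1,3,4-oxadiazole.

The ring closes through the carbonyl oxygen of the alkoxycarbonyl group on nitrogen, not through that group's alkoxy oxygen.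

What are the two molecules? The reactant is an open chain whose one ring is the pyridine. The product, `COc1nnc(-c2ccccn2)o1`, has no formal charges and holds a five-membered ring beside the pyridine.

Which bonds are new, and which are gone? C8-O7 is the one new bond, and it closes the ring; no bond breaks as drawn. O7 is now the ring oxygen, bonded to both C5 and C8, and N1 and N6 are the two adjacent ring nitrogens. With the double bonds of the product localised, N1-C5 rises to a double bond and C5-O7 drops to a single bond. C8-N6, triple in the reactant, is a double bond in the product.

All energies are electronic energies in the gas phase; one set of geometries, optimised at B3LYP-D3(BJ)/def2-SVP, serves both levels; by reaction energy is meant the difference between the reactant and the product, each at its lowest located minimum.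

The reaction energy of this step is -28.2 kcal/mol at M06-2X/def2-TZVP, -31.3 kcal/mol at ωB97M-V/def2-TZVP, a shift of -3.1 kcal/mol.

Within the class, over 134 counted steps, the shift has a median of -3.3 kcal/mol, eight of ten from -3.6 kcal/mol to -3.1 kcal/mol; this step, one of those counted, lies at the upper end of that span.

On a further step of the class, the reaction energy at ωB97M-V/def2-TZVP is estimated as the one at M06-2X/def2-TZVP less 3.3 kcal/mol, give or take 0.3 kcal/mol, as far as that span reaches from the median; what the margin covers is the shift's spread among the counted steps, not the error of either level.

For this step the rule yields -28.2 kcal/mol less 3.3 kcal/mol, that is -31.5 kcal/mol, where ωB97M-V/def2-TZVP gives -31.3 kcal/mol, 0.2 kcal/mol away, inside the margin.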